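`C[C:6](=[N:5]/N)/[N:9]=[C:7](\C)N`

Let us put the bonds on the board: C7-N5 forms, and that is the one new bond in this step. No bond of the chain breaks. We start from the open chain `C[C:6](=[N:5]/N)/[N:9]=[C:7](\C)N`, where N5 carries an amino group and is doubly bonded to C6, C6 is singly bonded to N9, and N9 is doubly bonded to C7, which bears a methyl group and an amino group. We end at `C[C:6]1=[N:9][C:7](C)(N)[N:5]1N`. Reading the two drawings side by side, C7-N9 drops to a single bond, C6-N9 rises to a double bond, and C6-N5 drops to a single bond. So the double bonds shift along the chain while its two ends join. At the saddle point the reacting atoms N5, C6, N9 and C7 form a ring of four atoms.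

The saddle point and the minima on both sides of it were optimised at B3LYP-D3(BJ)/def2-SVP in the gas phase, and every other level we look at is a single point on those structures. What we want to ask is this: how high is the climb to that four-atom ring, and how far does the answer differ when we change the level? What does the product cost against the open chain?

Before any energy goes on the board, our convention: barriers are counted from the minimum at the reactant end of the path; unless something else is named they are given in electronic energy, in the gas phase, at B3LYP-D3(BJ)/def2-SVP.

Now the barriers, one functional after another. For this ring closure, keeping the structures of the saddle point and of the minima on both sides as B3LYP-D3(BJ)/def2-SVP gave them, the barrier in electronic energy above the minimum at the reactant end of the path in the gas phase is 57.8 kcal/mol at B3LYP-D3(BJ)/def2-SVP, 57.9 kcal/mol at B3LYP/def2-SVP, 57.9 kcal/mol at M06-2X/def2-TZVP and 55.6 kcal/mol at ωB97M-V/def2-TZVP.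

Next the reaction energies, in the same order of levels. At the geometry's own level we write down a reaction energy in electronic energy between the minima at the two ends of the path at B3LYP-D3(BJ)/def2-SVP in the gas phase that comes to 27.9 kcal/mol. Leaving the dispersion term out, we get a reaction energy in electronic energy between the minima at the two ends of the path at B3LYP/def2-SVP//B3LYP-D3(BJ)/def2-SVP in the gas phase that comes to 27.5 kcal/mol. The next level on our list returns a reaction energy in electronic energy between the minima at the two ends of the path at M06-2X/def2-TZVP//B3LYP-D3(BJ)/def2-SVP in the gas phase that comes to 24.5 kcal/mol. The final one yields a reaction energy in electronic energy between the minima at the two ends of the path at ωB97M-V/def2-TZVP//B3LYP-D3(BJ)/def2-SVP in the gas phase that comes to 22.6 kcal/mol.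

Then the shifts of the barrier against the geometry's own level. As for the dispersion term, at B3LYP-D3(BJ)/def2-SVP, in electronic energy, the D3(BJ) dispersion term moves the barrier, counted from the minimum at the reactant end of the path, by 0.1 kcal/mol, which counts as about the same. Turning to the two levels with the other basis set, in electronic energy in the gas phase, the change from B3LYP-D3(BJ)/def2-SVP to M06-2X/def2-TZVP//B3LYP-D3(BJ)/def2-SVP moves the barrier, counted from the minimum at the reactant end of the path, by 0.2 kcal/mol, which counts as about the same. And for the remaining level, in electronic energy in the gas phase, the change from B3LYP-D3(BJ)/def2-SVP to ωB97M-V/def2-TZVP//B3LYP-D3(BJ)/def2-SVP lowers the barrier, counted from the minimum at the reactant end of the path, by 2.1 kcal/mol.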